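In `N#Cc1ccc([C@:7]23O[C@H:5]([CH:9]=[CH:4]2)[C:1](C(F)(F)F)=[C:8]3C(F)(F)F)cc1>>N#Cc1ccc(-[c:7]2o[cH:5][c:1](C(F)(F)F)[c:8]2C(F)(F)F)cc1.[CH:4]#[CH:9]`, the two bonds to be broken are C7-C4 and C5-C9, and the drawing shows no new bond between atoms that were apart in the reactant.

As drawn, from left to right, this step is a retro-Diels-Alder loss of an alkyne from a 7-oxanorbornadiene to a furan.

The reactant is a bicyclic molecule with C7 and C5 as its bridgeheads. Three bridges join these two atoms: a single oxygen atom, the two-carbon unit of C4 and C9, and the two-carbon unit of C8 and C1. C7 carries a para-cyanophenyl group, and C5 carries a hydrogen atom. C4 and C9 are joined by a double bond and bear one hydrogen atom each. C8 and C1 are also joined by a double bond, and each bears a trifluoromethyl group. The two bonds that break lie at opposite ends of one bridge, with C4 bound to C7 and C9 bound to C5. That bridge is set free as acetylene, `[CH:4]#[CH:9]`, the smaller molecule of the product side, and C9-C4 is drawn as a triple bond there. The other product, `N#Cc1ccc(-[c:7]2o[cH:5][c:1](C(F)(F)F)[c:8]2C(F)(F)F)cc1`, is a furan, a five-membered ring of one oxygen atom and four carbon atoms. In a Kekulé drawing of this ring, C7-C8 rises to a double bond and C1-C5 rises to a double bond. C8-C1 drops to a single bond in the same drawing.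

The class is one in which one molecule becomes two; energies, geometries and harmonic frequencies alike come from B3LYP-D3(BJ)/def2-SVP, gas phase; the two reaction energies told here are taken between the separate, relaxed molecules of the two sides, as the product side's energy less the reactant side's. The electronic reaction energy of this step, 12.3 kcal/mol, becomes 8.5 kcal/mol with zero-point energy: the correction amounts to -3.8 kcal/mol. Every vibration keeps some energy even at absolute zero, its zero-point energy; one molecule ends as two, so some vibrations have turned into free motion, and the product side holds less zero-point energy. Leaving the class aside and counting all 8,144 computed steps in which one molecule becomes two, none larger than 24 non-hydrogen atoms, around a median of -3.8 kcal/mol, four in five of the corrections lie from -5.0 kcal/mol to -2.4 kcal/mol; for a step whose class is not counted, that gives: electronic reaction energy less 3.8 kcal/mol, margin 1.4 kcal/mol. Narrowed to this class (242 counted steps) the median correction is -3.8 kcal/mol and four in five fall between -4.4 kcal/mol and -3.0 kcal/mol; the step told here stands inside that range. On a further step of the class the estimate of the reaction energy with zero-point energy is its electronic reaction energy less 3.8 kcal/mol, give or take 0.8 kcal/mol, that range's farthest reach from its median; the margins told here describe the correction's spread, not the reaction energy's accuracy. On this step the rule by the count of molecules gives 8.5 kcal/mol, which is the computed value to the tenth. The class's rule on this step: 12.3 kcal/mol less 3.8 kcal/mol gives 8.5 kcal/mol, which is the computed value to the tenth; here the two rules come equally near.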